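On seeing the two structures, the forecaster thought of a four-centre addition, in which a carbon-hydrogen bond would be laid across a carbonyl group. The reaction is `C[C:2](O)=[O:6].N[CH:9](N)O>>C[C:2](O)([OH:6])[C:9](N)(N)O`. As drawn, C9 carries two amino groups, a hydroxyl group and H9, while C2 is the carbonyl carbon of an acid and bears a methyl group, a hydroxyl group and the doubly bonded O6. To reach the product, C9-C2 forms, H9-O6 forms, C9-H9 breaks, and C2-O6 drops to a single bond. To fix the names, partner A is `N[CH:9](N)O`, which bears H9 and C9, and partner B is `C[C:2](=[O:6])O`, which bears C2 and O6.

The forecaster reasoned that a ring of C9, H9, O6 and C2 would be costly in itself, since the hydrogen would have to move with poor orbital overlap while the carbon-carbon bond was being made. It reasoned that the substituents on C9 should make this carbon a nucleophile toward C2 and its hydrogen somewhat hydridic, but it was probably mistaken about the carbon, which these groups leave electron-poor. The forecaster argued that the hydroxyl group on C2 would blunt the electrophilic character of the carbonyl carbon, and that the methyl group would add to this. The help from the groups was expected to be limited, and the barrier was expected to be that of an unassisted four-centre hydrogen shift. As to geometry, the forecaster pictured the hydrogen as advanced on its way at the saddle point, with the bond to C9 expected to be clearly stretched and the contact to O6 expected to be already short. The forecaster judged that the driving force would be slight and that the new sigma framework would have to be built before the hydrogen could settle. The saddle point should therefore lie on the product side of the midpoint.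

The optimised structures come next. In the calculation the path runs in one stage, and the reacting atoms form a ring of four atoms at the transition state. The breaking bond starts from C9-H9 at 1.11 Å at the reactant end of the path. The saddle point has C9-H9 at 1.47 Å at the transition state. On this length, the forecast of 1.45 Å for C9-H9 is 0.02 Å shorter than the calculated value and counts as a hit. The hydrogen's new contact appears as H9-O6 at 1.23 Å, and it ends as H9-O6 at 0.97 Å at the product end of the path. The blind forecast of 1.25 Å for H9-O6 at the transition state is 0.02 Å longer than the calculated value and counts as a hit. The carbon-carbon contact stands as C9-C2 at 2.20 Å and reaches C9-C2 at 1.58 Å at the product end of the path.

The cost of reaching this geometry is the next question, and the convention has to be fixed beforehand: barriers are counted from the complex of the two partners; unless something else is named they are given in electronic energy, in the gas phase, at ωB97M-V/def2-TZVP//B3LYP-D3(BJ)/def2-SVP. A split into the contributions of the two partners is available from the separated molecules: the 47.5 kcal/mol of electronic energy to distort partner A, the 20.0 kcal/mol of electronic energy to distort partner B and the electronic interaction energy of 6.4 kcal/mol between them add up to the barrier of 73.9 kcal/mol in electronic energy above the separated molecules at B3LYP-D3(BJ)/def2-SVP in the gas phase. Of the two distortion terms, the electronic distortion energy of partner B at B3LYP-D3(BJ)/def2-SVP in the gas phase, 20.0 kcal/mol, is smaller than that of partner A, 47.5 kcal/mol. Counted from the complex, the same saddle point stands at a barrier in electronic energy above the complex of the two partners at B3LYP-D3(BJ)/def2-SVP in the gas phase that comes to 81.7 kcal/mol. The depth of the complex is no sharp number here: in a double-zeta basis close partners borrow each other's basis functions, and that lowers both the complex and the transition state by a few kcal/mol against the separated molecules. With the triple-zeta functional of the convention, the calculation arrives at a barrier in electronic energy above the complex of the two partners at ωB97M-V/def2-TZVP//B3LYP-D3(BJ)/def2-SVP in the gas phase that comes to 84.1 kcal/mol. Regarding the height of the saddle point, the blind forecast of 52.0 kcal/mol for the barrier in electronic energy above the complex of the two partners at ωB97M-V/def2-TZVP//B3LYP-D3(BJ)/def2-SVP in the gas phase lies 32.1 kcal/mol under the calculated value. The computed energy change of the step is a reaction energy in electronic energy between the minima at the two ends of the path at ωB97M-V/def2-TZVP//B3LYP-D3(BJ)/def2-SVP in the gas phase that comes to 4.8 kcal/mol.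

What remains is where the saddle point lies between the two ends of the path, and that is read from bond orders; bond orders are Wiberg bond orders in the IAO basis and charges are IAO charges, at B3LYP-D3(BJ)/def2-SVP. For the breaking bond, C9-H9 has made 72% of its change in bond order at the transition state. For the two forming bonds, H9-O6 has made 40% of its change in bond order, and C9-C2 has made 33% of its change in bond order. The carbonyl bond shows a bond order of 1.13 for C2-O6. Between the fragments, partner A has given up 0.17 e of charge at the transition state. Over the bonds that form and break, the three forming and breaking bonds have made 48% of their change in bond order on average at the transition state. Concerning the position along the path, the blind forecast that the transition state would be late does not hold: the saddle point is central.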